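`FC(F)(F)[C:9]([CH:7]=[C:1]=[O:5])=[O:4].C[C:10]#[CH:3]>>C[c:10]1[c:1](=[O:5])[cH:7][c:9](C(F)(F)F)[o:4][cH:3]1`

`FC(F)(F)[C:9]([CH:7]=[C:1]=[O:5])=[O:4].Fc1ccc([C:10]#[CH:3])cc1>>Fc1ccc(-[c:10]2[c:1](=[O:5])[cH:7][c:9](C(F)(F)F)[o:4][cH:3]2)cc1`

Each of the two reactions drawn here, read from left to right, is a [4+2] cycloaddition of an alpha-oxoketene with an alkyne to a 4H-pyran-4-one.

The methyl member and the 4-fluorophenyl member start from the same alpha-oxoketene. In this molecule, C1 is the ketene carbon, double-bonded to O5 and to C7. C7 carries one hydrogen and is joined to C9, a ketone carbon that is double-bonded to O4 and bears a trifluoromethyl group. The alkyne is terminal in both members: C3 carries a hydrogen and is triple-bonded to C10. Two bonds form in each reaction, O4-C3 and C1-C10, and they close a six-membered ring of O4, C9, C7, C1, C10 and C3. The drawing shows no connection between two atoms being lost. Within the new ring, O4-C9 drops to a single bond, C7-C1 drops to a single bond, C9-C7 rises to a double bond, and the triple bond C3-C10 becomes a double bond. The one group that is changed stands on C10, an atom that gains a bond: it is a methyl group in the methyl member and a 4-fluorophenyl ring in the 4-fluorophenyl member, attached through the ring carbon opposite the fluorine. In each product, O4 is the ring oxygen between C3 and C9, and O5 is the carbonyl oxygen on C1. C9 bears the trifluoromethyl group, C3 and C7 each bear a hydrogen, and C10, between C1 and C3, bears the varied group.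

The kind of energy and the medium stay the same throughout: electronic energy, in the gas phase; the energies at both levels rest on the geometries optimised at B3LYP-D3(BJ)/def2-SVP; the two barriers have one kind of zero: the separated molecules; a gap is called only where it is larger than 1.0 kcal/mol.

At B3LYP-D3(BJ)/def2-SVP the barrier is 14.6 kcal/mol for the methyl member and 16.0 kcal/mol for the 4-fluorophenyl member: the methyl member has the lower one, by 1.4 kcal/mol.

For the methyl member the barrier at B3LYP-D3(BJ)/def2-TZVP is 18.3 kcal/mol, for the 4-fluorophenyl member it is 19.9 kcal/mol, a gap of 1.6 kcal/mol with the methyl member as the lower.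

Set against B3LYP-D3(BJ)/def2-SVP, B3LYP-D3(BJ)/def2-TZVP moves the methyl member's barrier by +3.7 kcal/mol and the 4-fluorophenyl member's by +3.9 kcal/mol; the gap, the 4-fluorophenyl member's barrier less the methyl member's, goes from +1.4 kcal/mol to +1.6 kcal/mol: a move of 0.2 kcal/mol.

For the 299 pairs counted in this class, which 216 reactions make up, a single barrier moves by a median of 3.6 kcal/mol, the gap of a pair by a median of 0.3 kcal/mol, signs left aside; eight of ten gaps keep within 0.6 kcal/mol; among the 196 pairs with a called gap at B3LYP-D3(BJ)/def2-SVP the order is the same at B3LYP-D3(BJ)/def2-TZVP for 179, the other way round for none and too close to call for 17; this pair is one of those counted.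

As for a further pair of this class, the gap at B3LYP-D3(BJ)/def2-TZVP is estimated as the gap at B3LYP-D3(BJ)/def2-SVP, plus or minus 0.6 kcal/mol in eight cases of ten; the barriers themselves move at least twice as far: 3.6 kcal/mol in the median against 0.3 kcal/mol; these numbers are on the change of level alone, not on how true either level is.

This pair's gap moves by 0.2 kcal/mol, within the 0.6 kcal/mol that eight of ten keep; the pair's order holds: the methyl member has the lower barrier at B3LYP-D3(BJ)/def2-SVP and at B3LYP-D3(BJ)/def2-TZVP.

How often such an estimate holds was counted on some computed cases of the class; for further cases it may hold less often.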